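For `O=c1o[c:2](C(F)(F)F)[cH:1][cH:4][cH:9]1.CS[C:7]#[CH:5]>>CS[C:7]1=[CH:5][C@@H:9]2C(=O)O[C@@:2]1(C(F)(F)F)[CH:1]=[CH:4]2`, which bonds have to be made and broken, and what should I allow for on the barrier of a step like this?

The bonds to be made are C9-C5 and C2-C7. The step drawn here, read from left to right, is a Diels-Alder reaction of a 2-pyrone with an alkyne.

Let us take the partners in turn. The pyrone `O=c1[cH:9][cH:4][cH:1][c:2](C(F)(F)F)o1` is a six-membered ring of one ring oxygen, one carbonyl carbon and the four carbons C2, C1, C4 and C9. C2 stands next to the ring oxygen and carries the trifluoromethyl group. C9 stands next to the carbonyl carbon and carries a hydrogen, and C1 and C4, between them, carry one hydrogen each. The alkyne `[CH:5]#[C:7]SC` has two reacting atoms: C7 carries the methylthio group through its sulfur, and C5 is the terminal carbon with its hydrogen.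

The pairing is set by the labels: C5, the terminal carbon, goes to C9, and C7, the sulfur-bearing carbon, goes to C2, the carbon with the trifluoromethyl group.

No bond breaks outright in this step. The rest of the change is in bond order. With the double bonds of the pyrone written out, C1-C2 and C9-C4 are double, and each drops to a single bond. C4-C1 rises to a double bond. C5-C7, the triple bond of the alkyne, drops to a double bond.

The product `CS[C:7]1=[CH:5][C@H:9]2[CH:4]=[CH:1][C@:2]1(C(F)(F)F)OC2=O` has a new six-membered carbon ring, closed by C9-C5 and C2-C7, with the lactone bridge spanning C2 and C9. C2 now bears the trifluoromethyl group, the ring oxygen, C1 and C7, while C9 bears its hydrogen, the carbonyl carbon, C4 and C5.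

Gas phase, electronic energies, barriers from the separated molecules; the geometries come from B3LYP-D3(BJ)/def2-SVP. This step's barrier is 17.5 kcal/mol at B3LYP-D3(BJ)/def2-SVP and 22.4 kcal/mol at ωB97M-V/def2-TZVP: it moves by +4.9 kcal/mol. The 163 steps of its class computed alike show +4.7 kcal/mol in the median for that change, eight of ten between +4.0 kcal/mol and +7.1 kcal/mol: this step lies inside that span. What to allow for on a next step of this class computed alike: 2.4 kcal/mol around the barrier at B3LYP-D3(BJ)/def2-SVP with the class's median added, as in eight of ten or more of these steps. This step's own sum, 22.2 kcal/mol, misses its barrier at ωB97M-V/def2-TZVP by 0.2 kcal/mol: within the allowance; without the median added the miss is 4.9 kcal/mol; this step is one of the 163 steps counted.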